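`O=C(C(F)(F)F)[C@@H:9]([CH:6]=[CH2:5])[O:1][C:2]#[N:4]`

The bond to be made in this step is N4-C5 and the bond to be broken is O1-C9, in the reaction `O=C(C(F)(F)F)[C@@H:9]([CH:6]=[CH2:5])[O:1][C:2]#[N:4]>>O=C(C(F)(F)F)/[CH:9]=[CH:6]\[CH2:5][N:4]=[C:2]=[O:1]`. As drawn, from left to right, this step is a [3,3]-sigmatropic rearrangement of an allylic cyanate or thiocyanate to an isocyanate or isothiocyanate. The reactant is an open-chain molecule with one stereocentre, C9. That carbon bears one hydrogen, the cyanate oxygen O1, the vinyl carbon C6 and the carbonyl carbon of a trifluoroacetyl group. O1 is joined to C2, and C2 is joined to N4 by a triple bond. The terminal carbon C5 is a methylene end, joined to C6 by a double bond. N4 and C5 are unbonded in the reactant, and they are the two ends of a chain of six atoms running through C2, O1, C9 and C6. Four bonds change order in the same step: C2-O1 rises to a double bond, N4-C2 drops to a double bond, C9-C6 rises to a double bond, and C6-C5 drops to a single bond. The trifluoroacetyl group stays on C9, with its carbonyl group and three fluorines as drawn. At the saddle point the reacting atoms O1, C2, N4, C5, C6 and C9 form a ring of six atoms, with the trifluoroacetyl carbonyl group s-cis to the forming double bond C9-C6. The product is an open-chain isocyanate: N4 now bears C5 and a double bond to C2, whose other double bond goes to O1. The new double bond C9-C6 carries the ketone carbonyl on C9 and the methylene carbon C5 on C6, on the same side as drawn. The product has no stereocentre. Geometries from B3LYP-D3(BJ)/def2-SVP; on them electronic energies in the gas phase, barriers from the reactant at its lowest located minimum. This step's barrier reads 13.7 kcal/mol at B3LYP/def2-SVP and 11.8 kcal/mol at B3LYP-D3(BJ)/def2-SVP, a move by -1.9 kcal/mol. In its class, 165 steps computed alike, the same change comes to -1.8 kcal/mol in the median and to between -2.7 kcal/mol and -0.8 kcal/mol in eight of ten: this step lies inside that span. What to allow for on a next step of this class computed alike: 1.0 kcal/mol around the barrier at B3LYP/def2-SVP with the class's median added, as in eight of ten or more of these steps. For this step the sum is 11.9 kcal/mol and the barrier at B3LYP-D3(BJ)/def2-SVP 11.8 kcal/mol: 0.1 kcal/mol apart, within the allowance; with nothing added the two barriers lie 1.9 kcal/mol apart; this step is one of the 165 steps counted.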